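`C[C:9]([CH+]/[CH:3]=[CH:1]/C(F)(F)F)=[CH2:7]`

Which of the bonds C7-C1, C7-C9 and C3-C1 have to be made or broken in `C[C:9]([CH+]/[CH:3]=[CH:1]/C(F)(F)F)=[CH2:7]>>C[C+:9]1C=[CH:3][C@@H:1](C(F)(F)F)[CH2:7]1`, and what barrier does this step carry?

As drawn, from left to right, this step is a 4 pi electrocyclic ring closure of a pentadienyl cation.

C7-C1 is the one bond that has to be made, and it joins the two ends of the carbon chain. No bond has to be broken outright: C7-C9 drops to a single bond, and C3-C1 drops to a single bond.

The reactant is an open chain of five carbons, which read in the order C7, C9, an unlabelled methine carbon, C3, C1. The formal positive charge stands on the unlabelled carbon, between C9 and C3. C7 is a terminal methylene end, bearing two hydrogens and double-bonded to C9. C9 bears a methyl group as its branch. C3 bears one hydrogen and is double-bonded to C1, and this double bond is drawn trans. C1, the other end of the chain, bears one hydrogen and the trifluoromethyl group. The two reacting ends therefore differ as drawn: C7 carries hydrogens alone, and C1 carries the trifluoromethyl group.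

The product holds a new five-membered carbon ring, made up of C1, C7, C9, the methine carbon and C3. C7 is now a ring methylene, and C1 is a stereocentre bearing its hydrogen and the trifluoromethyl group. C9 bears the formal positive charge beside its methyl group, and C3 has its double bond to the methine carbon.

Gas phase, electronic energies, barriers from the reactant at its lowest located minimum; the geometries come from B3LYP-D3(BJ)/def2-SVP.

From B3LYP-D3(BJ)/def2-SVP to ωB97M-V/def2-TZVP this step's barrier goes from 10.2 kcal/mol to 8.7 kcal/mol: by -1.5 kcal/mol.

The class's own record, 87 steps computed alike: a median move of -2.1 kcal/mol, eight of ten from -4.3 kcal/mol to -0.3 kcal/mol: this step lies inside that span.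

Add the class's median to a barrier at B3LYP-D3(BJ)/def2-SVP: in eight of ten or more of these steps the sum lay within 2.2 kcal/mol of the barrier at ωB97M-V/def2-TZVP; on a next step of the class allow for as much.

This step's own sum, 8.1 kcal/mol, misses its barrier at ωB97M-V/def2-TZVP by 0.6 kcal/mol: within the allowance; with nothing added the two barriers lie 1.5 kcal/mol apart; this step is itself among the 87 steps counted.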